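`C#[C:5][NH:9]/[C:3](C)=[N:7]/O`

The forecaster thought first of the ethynyl carbon C5 as a group that would hop from one nitrogen to the other over the amidine-like backbone. Let us put the structures on the board and go through that with care.

The reactant is `C#[C:5][NH:9]/[C:3](C)=[N:7]/O` and the product is `[H]/[N:9]=[C:3](\C)[N:7](O)[C:5]#C`. In the reactant C5 sits on N9, which also carries a hydrogen and is bonded to C3. C3 carries a methyl group and is double-bonded to N7, and N7 carries the hydroxyl group. In the product C5 sits on N7 next to the hydroxyl group, and the double bond is drawn between C3 and N9. Read bond by bond: N7-C5 forms, N9-C5 breaks, N9-C3 rises to a double bond, and C3-N7 drops to a single bond. The four reacting atoms N9, C3, N7 and C5 make a ring of four at the saddle point.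

Now the forecast. The forecaster reasoned that a four-centre arrangement with C5 bridging both nitrogens should be costly. It thought the triple bond next to C5 could lend the bridging carbon some help, so that an alkynyl group would migrate somewhat more readily than a plain alkyl group. The forecaster argued that the hydroxyl group would make N7 a weaker partner for C5, and that this should keep the barrier up. The forecaster pictured bond making and bond breaking as one almost symmetric bridging motion, so it expected C5 to stand at roughly equal distances from the two nitrogens. Both distances should, in the forecaster's view, be stretched beyond an ordinary carbon-nitrogen single bond, with the forming one expected to be marginally the shorter. The forecaster concluded that the transition state would be central.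

What do we find for the geometry? The calculation gives 1.48 Å for N7-C5 and 1.71 Å for N9-C5 at the transition state. Before we talk of bond orders, a word on terms: by bond order is meant the Wiberg bond order in the IAO basis, by charge the IAO charge, at B3LYP-D3(BJ)/def2-SVP on the data set's geometries. For the two bonds to C5 the calculation gives a bond order of 0.89 for N7-C5 at the transition state and a bond order of 0.60 for N9-C5. On how far each has come: N7-C5 has made 84% of its change in bond order, and N9-C5 has made 48% of its change in bond order. The backbone shows a bond order of 1.51 for N9-C3 and a bond order of 1.24 for C3-N7.

Next we need energies, and for these the level is B3LYP-D3/TZVP in the gas phase and the energies are given in electronic energy, unless something else is named; a barrier is counted from the reactant as the data set optimised it on its own. The energies are the RGD1 data set's own, at B3LYP-D3/TZVP; the set assigned the saddle point to this reaction with a trained classifier and reports no path followed from it at a DFT level; bond orders and charges are ours, at B3LYP-D3(BJ)/def2-SVP on the data set's geometries. For the climb the calculation gives a 58.8 kcal/mol barrier in electronic energy at B3LYP-D3/TZVP in the gas phase (above the reactant as the data set optimised it on its own). Between the two sides it gives a reaction energy of 7.2 kcal/mol in electronic energy at B3LYP-D3/TZVP in the gas phase (between the molecules of the two sides, each as the data set optimised it on its own). For the way back we have a reverse barrier of 51.6 kcal/mol in electronic energy at B3LYP-D3/TZVP in the gas phase (above the product as the data set optimised it on its own).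

Now we go through the guesses one at a time. On the height: the blind forecast of 49.0 kcal/mol for the barrier in electronic energy at B3LYP-D3/TZVP in the gas phase (above the reactant as the data set optimised it on its own) came out 9.8 kcal/mol too low. On the forming bond: the blind forecast of 1.92 Å for N7-C5 at the transition state came out 0.44 Å too long. On the breaking bond: the forecast of 1.98 Å for N9-C5 came out 0.27 Å too long. On where the saddle point stands between the two sides: the blind forecast that the transition state would be central does not hold: the transition state is late.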